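Study notes on one step. The bonds to make in `C[C:5]#[N+:8][CH2-:1].C[C:4]#[C:2]c1c(F)c(F)c(F)c(F)c1F>>C[C:5]1=[N:8][CH2:1][C:2](c2c(F)c(F)c(F)c(F)c2F)=[C:4]1C` are C5-C4 and C1-C2. The step drawn here, read from left to right, is a 1,3-dipolar cycloaddition of a nitrile ylide to an alkyne. The ylide is a chain of three reacting atoms: C5, N8 and C1. C5 carries a methyl group and is joined by a triple bond to N8, which has the formal positive charge. N8 is bonded to C1, a methylene end with the formal negative charge. The alkyne has its triple bond between C4 and C2. C4 carries a methyl group. C2 carries a benzene ring with a fluorine atom on each of the five remaining ring carbons. The pairing of ends is worth writing down: C5 of the ylide bonds to C4 of the alkyne, and the methylene end C1 bonds to C2, the alkyne carbon with the fluorinated ring on it. What is new in the product is a neutral five-membered ring made of C5, N8, C1, C2 and C4. It has a carbon-nitrogen double bond where the ylide had its triple bond, and a double bond between C4 and C2 where the alkyne had its triple bond. Electronic energies in the gas phase, barriers from the complex of the two partners; both levels on geometries from B3LYP-D3(BJ)/def2-SVP. This step's barrier is 13.7 kcal/mol at B3LYP/def2-SVP and 9.7 kcal/mol at B3LYP-D3(BJ)/def2-SVP: it moves by -4.0 kcal/mol. Eight of ten of the 42 steps of its class computed alike show a move between -2.8 kcal/mol and -0.5 kcal/mol, with a median of -1.7 kcal/mol: this step lies under the lower end of that span. Take the barrier at B3LYP/def2-SVP of a next step computed alike and add the median of its class; the barrier at B3LYP-D3(BJ)/def2-SVP should lie within 1.2 kcal/mol of that: the sum lay that near in eight of ten or more of the steps counted. This step's own barriers, 13.7 kcal/mol at B3LYP/def2-SVP and 9.7 kcal/mol at B3LYP-D3(BJ)/def2-SVP, differ by 4.0 kcal/mol; adding the median gives 12.0 kcal/mol and leaves 2.3 kcal/mol: outside the allowance. This step belongs to the 42 steps counted.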